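`[CH:5]#[N+:7][CH2-:4].COC(=O)[C:8](OC(C)=O)=[CH2:3]`

The bonds to make are C5-C8 and C4-C3, nothing on the drawing breaks outright, and the whole job is this: `[CH:5]#[N+:7][CH2-:4].COC(=O)[C:8](OC(C)=O)=[CH2:3]>>COC(=O)[C@@:8]1(OC(C)=O)[CH:5]=[N:7][CH2:4][CH2:3]1`. The step drawn here, read from left to right, is a 1,3-dipolar cycloaddition of a nitrile ylide to an alkene.

Take the partners one at a time. The nitrile ylide `[CH:5]#[N+:7][CH2-:4]` is a chain of three heavy atoms, C5, N7 and C4. It carries hydrogens and no other group: one on C5, two on C4. As drawn, C5 is tied to N7 by a triple bond, N7 has the formal positive charge and C4 the formal negative charge.

The alkene `[CH2:3]=[C:8](OC(C)=O)C(=O)OC` has its double bond between C8 and C3. C3 is a bare methylene end with two hydrogens. C8 bears both substituents: a methyl ester group, joined through its carbonyl carbon, and an acetoxy group, joined through oxygen. Read from the drawing, one alkene carbon holds both groups and the other holds none.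

Now the account of the step. C5, the carbon with one hydrogen, goes onto C8, the carbon with the two groups, and C5-C8 forms. C4 goes onto the methylene end, and C4-C3 closes the ring. C8-C3 drops to a single bond in the same step. N7 and C4 stay joined, with a single line between them on both sides of the drawing. The link between C5 and N7 is a triple bond on the left and a double bond on the right, and the formal charges are gone on the right.

The product `COC(=O)[C@@:8]1(OC(C)=O)[CH:5]=[N:7][CH2:4][CH2:3]1` has a five-membered ring of four carbons and one nitrogen, running C8, C5, N7, C4, C3 and back to C8. C8 now has no hydrogen: it holds the ester carbon, the acetoxy oxygen, C5 and C3, and it is drawn with one defined configuration. C5 keeps its hydrogen. C4 and C3 are neighbouring methylene groups in the ring. A chemist sketching this sees one new ring, two new carbon-carbon bonds, and a ring carbon that keeps both of the alkene's groups.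

Energies are electronic, at B3LYP-D3(BJ)/def2-SVP in the gas phase, counted from the complex of the two partners; how far a bond has come means the share made of its change in Wiberg bond order between the path's two ends. 8.4 kcal/mol is the barrier, -61.3 kcal/mol the reaction energy. At the saddle point C5-C8 measures 2.55 Å (bond order 0.15) and C4-C3 measures 2.39 Å (bond order 0.27). At the saddle point the two forming bonds have come 21% of their way on the mean; its class, 166 steps computed alike, has a median of 23%, with eight of ten from 17% to 27%: this step lies inside that span. Cut in two at their median reaction energy, -61.9 kcal/mol, these steps part so: the more downhill half has its saddle points at a median of 22%, the other half at 24%: in this class the bonds have come less far at the saddle points of the more downhill steps; this step is of the less downhill half. Three classes, computed alike and ordered by their median reaction energies, each with that median and, behind it, the median of how far the bonds have come at its saddle points: this step's class, 166 steps: -61.9 kcal/mol, 23%; a [2+2] cycloaddition of a ketene with a carbonyl compound to a beta-lactone, 342 steps: -30.7 kcal/mol, 34%; a four-electron ring opening of a 1-azetine, 284 steps: -6.2 kcal/mol, 46%. A next step of this step's class has 6 points to allow for around the class's median: eight of ten or more of its steps keep within that; less far the more downhill that next step is. For steps of this kind the more reliable ωB97M-V/def2-TZVP puts the reaction energy about 8 kcal/mol lower than B3LYP-D3(BJ)/def2-SVP does, which would make it about -69 kcal/mol for this step. At ωB97M-V/def2-TZVP the median reaction energy for this step's class would be about -70 kcal/mol in place of -61.9 kcal/mol.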